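In `Brc1ccc(C(c2ccc(Br)cc2)[S@H+:1][SiH2-:5])cc1>>Brc1ccc(C(c2ccc(Br)cc2)[S:1][SiH3:5])cc1`, Si5-H1 has to form and S1-H1 has to break, so the hydrogen H1 passes from S1 to Si5. As drawn, from left to right, this step is a shift of a hydrogen from sulfur to silicon in the Lewis adduct of a silylene with a single thiol molecule, the second half of the insertion into the S-H bond, computed in the gas phase. The reactant is drawn with three neighbours on S1: H1, Si5 and the central carbon of a diarylmethyl group, whose two rings each carry a bromine para to that carbon. S1 bears the formal positive charge and Si5 the formal negative charge, and Si5 carries two hydrogens of its own besides H1's future place. On the right of the arrow both formal charges are gone: S1 is a neutral sulfur with two neighbours, Si5 and that same carbon, and Si5 holds three hydrogens, the former H1 among them. The central carbon keeps its hydrogen, its two rings and its link to S1, and the bromine atoms and rings are drawn alike on both sides. S1 and Si5 stay joined on both sides of the arrow. The drawing leaves open the place of the transition state on the path, its height, and the state of the two changing bonds there.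

Here by bond order is meant the Wiberg bond order in the IAO basis. Throughout, the setting, unless another is named: electronic energy, B3LYP-D3(BJ)/def2-SVP, the gas phase, with a barrier measured from the minimum at the reactant end of the path. The path has a single stage. Along the path, the atoms to look at are H1 and its two neighbours, S1 and Si5. The point at 2% of the stretch of the path in which the bonds change has an electronic energy at B3LYP-D3(BJ)/def2-SVP in the gas phase of 9.6 kcal/mol above the minimum at the reactant end of the path, with 2.31 Å for Si5-H1 (bond order 0.06), 1.36 Å for S1-H1 (0.92).

Where along the stretch in which Si5-H1 and S1-H1 change does the transition state lie? 57% of the stretch of the path in which the bonds change lies before the transition state. What height does H1 have to clear on its way from S1 to Si5? The calculation gives a barrier of 14.1 kcal/mol in electronic energy above the minimum at the reactant end of the path at B3LYP-D3(BJ)/def2-SVP in the gas phase. Beside it stands a barrier of 17.9 kcal/mol in electronic energy above the minimum at the reactant end of the path at ωB97M-V/def2-TZVP//B3LYP-D3(BJ)/def2-SVP in the gas phase. Is the transition state early, central or late, judged by the bond orders of Si5-H1 and S1-H1? At the transition state the two forming and breaking bonds stand, on average, at 54% of their change in bond order; under 40% counts as early and over 60% as late, so it is central; the per cent of the stretch measures something else, the place on the way.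

Past the transition state, the bonds to look at are again Si5-H1 and S1-H1. The point at 96% of the stretch of the path in which the bonds change has an electronic energy at B3LYP-D3(BJ)/def2-SVP in the gas phase of 6.0 kcal/mol above the minimum at the reactant end of the path, with 1.50 Å for Si5-H1 (bond order 0.88), 2.03 Å for S1-H1 (0.10). At 96% of that stretch the path is not yet at its end: the energy there lies 51.3 kcal/mol above the minimum at the product end of the path. The calculation arrives at a reaction energy that comes to -45.3 kcal/mol in electronic energy between the minima at the two ends of the path at B3LYP-D3(BJ)/def2-SVP in the gas phase.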